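`CC(C)(C)O[C:7]1=[C:1](Cl)[CH2:5][N:3]=[N:2][CH2:9]1`

A chlorine sits on C1 and a tert-butoxy group, through its oxygen, on C7, the two ends of the ring double bond. Next to them stand the methylene carbons: C5 beside C1 and C9 beside C7. C5 carries N3, C9 carries N2, and N2 and N3 are joined by the azo double bond. The step is drawn as `CC(C)(C)O[C:7]1=[C:1](Cl)[CH2:5][N:3]=[N:2][CH2:9]1>>CC(C)(C)O[C:7]([C:1](Cl)=[CH2:5])=[CH2:9].[N:3]#[N:2]`. As drawn, from left to right, this step is a retro-Diels-Alder loss of dinitrogen from a 3,6-dihydropyridazine to a diene.

Which bonds have to change? C5-N3 and C9-N2 break, and N2 and N3 leave as dinitrogen. C5-C1 rises to a double bond, C7-C9 rises to a double bond, and C1-C7 drops to a single bond.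

What would one expect from these structures alone? The forecaster reasoned that the barrier would depend on stretching both carbon-nitrogen bonds at once while the pi system reorganised. It reasoned that an allowed six-electron process would carry no penalty for forbiddenness. The forecaster argued that the chlorine and the tert-butoxy group would slightly stabilise the forming diene and lower the barrier relative to the parent ring. The forecaster expected a strongly exothermic step because a nitrogen-nitrogen triple bond and a conjugated diene would be created at the expense of two ordinary carbon-nitrogen single bonds.

How high is the barrier, then? Unless something else is named, an energy here is an electronic energy at ωB97M-V/def2-TZVP on geometries from B3LYP-D3(BJ)/def2-SVP in the gas phase, and a barrier is counted from the reactant at its lowest located minimum. The calculation gives a barrier of 13.2 kcal/mol in electronic energy above the reactant at its lowest located minimum at ωB97M-V/def2-TZVP//B3LYP-D3(BJ)/def2-SVP in the gas phase. The blind forecast of 32.0 kcal/mol for the barrier in electronic energy above the reactant at its lowest located minimum at ωB97M-V/def2-TZVP//B3LYP-D3(BJ)/def2-SVP in the gas phase came out 18.8 kcal/mol too high.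

What happens to that figure once the vibrations of the molecule enter? With zero-point energy the climb comes out as a barrier of 11.3 kcal/mol in electronic energy with zero-point energy above the reactant at its lowest located minimum at ωB97M-V/def2-TZVP//B3LYP-D3(BJ)/def2-SVP in the gas phase. Enthalpy brings a barrier of 11.3 kcal/mol in enthalpy above the reactant at its lowest located minimum at ωB97M-V/def2-TZVP//B3LYP-D3(BJ)/def2-SVP in the gas phase. The free energy of activation is the free-energy gap between the saddle point and the reactant. The harmonic treatment yields a barrier of 11.7 kcal/mol in free energy (harmonic, 1 atm) above the reactant at its lowest located minimum at ωB97M-V/def2-TZVP//B3LYP-D3(BJ)/def2-SVP in the gas phase. Its counterpart for the other standard state is a barrier of 11.7 kcal/mol in free energy (harmonic, 1 M) above the reactant at its lowest located minimum at ωB97M-V/def2-TZVP//B3LYP-D3(BJ)/def2-SVP in the gas phase. Treating the low modes separately leads to a barrier of 11.4 kcal/mol in free energy (low modes after Grimme, 1 atm) above the reactant at its lowest located minimum at ωB97M-V/def2-TZVP//B3LYP-D3(BJ)/def2-SVP in the gas phase. At the other standard state this treatment has a barrier of 11.4 kcal/mol in free energy (low modes after Grimme, 1 M) above the reactant at its lowest located minimum at ωB97M-V/def2-TZVP//B3LYP-D3(BJ)/def2-SVP in the gas phase.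

What do other levels say for the same structures? With the saddle point and the minima on both sides kept as optimised at B3LYP-D3(BJ)/def2-SVP, the barrier in electronic energy above the reactant at its lowest located minimum in the gas phase comes to 10.7 kcal/mol at B3LYP-D3(BJ)/def2-SVP, 12.8 kcal/mol at M06-2X/6-31G(d), 12.3 kcal/mol at M06-2X/def2-TZVP and 13.2 kcal/mol at ωB97M-V/def2-TZVP. In electronic energy in the gas phase, the change from B3LYP-D3(BJ)/def2-SVP to M06-2X/6-31G(d)//B3LYP-D3(BJ)/def2-SVP raises the barrier, counted from the reactant at its lowest located minimum, by 2.1 kcal/mol. Likewise, in electronic energy in the gas phase, the change from B3LYP-D3(BJ)/def2-SVP to M06-2X/def2-TZVP//B3LYP-D3(BJ)/def2-SVP raises the barrier, counted from the reactant at its lowest located minimum, by 1.6 kcal/mol.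

Where does the step lead once the saddle point is passed? The path has a reaction energy in electronic energy between the minima at the two ends of the path at B3LYP-D3(BJ)/def2-SVP in the gas phase that comes to -31.9 kcal/mol. It also shows a reaction energy in electronic energy between the minima at the two ends of the path at ωB97M-V/def2-TZVP//B3LYP-D3(BJ)/def2-SVP in the gas phase that comes to -36.9 kcal/mol. The separated molecules have a reaction energy in electronic energy between the separate, relaxed molecules of the two sides at ωB97M-V/def2-TZVP//B3LYP-D3(BJ)/def2-SVP in the gas phase that comes to -37.4 kcal/mol. The blind forecast of -42.0 kcal/mol for the reaction energy in electronic energy between the separate, relaxed molecules of the two sides at ωB97M-V/def2-TZVP//B3LYP-D3(BJ)/def2-SVP in the gas phase came out 4.6 kcal/mol too low.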